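Start with the drawing: `COC(=O)[C:10]1=[CH:3][C@H:6]2[C:11](=O)[O:7][C@@H:1]1[C:4](c1ccco1)=[CH:8]2>>COC(=O)[c:10]1[cH:3][cH:6][cH:8][c:4](-c2ccco2)[cH:1]1.O=[C:11]=[O:7]`.

C1 is a ring carbon that carries one hydrogen and the oxygen O7. One neighbour of C1 is C10, which holds the methyl ester group; the other is C4, which holds the furan ring. Both groups sit next to the reacting atom C1. C6, across the ring from C1, carries one hydrogen and the carbonyl carbon C11, and its neighbours C3 and C8 each hold one hydrogen. The six carbons C1, C10, C3, C6, C8 and C4 make a six-membered ring with two double bonds, C3-C10 and C8-C4. C11 and O7 span that ring from C6 to C1 as a two-atom bridge, and C11 also has its carbonyl oxygen.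

On the right of the arrow the bridge is gone. C6-C11 breaks and C1-O7 breaks. C11 and O7 leave with the carbonyl oxygen as `O=C=O`, and the six ring carbons remain as the benzene ring of `COC(=O)[c:10]1[cH:3][cH:6][cH:8][c:4](-c2ccco2)[cH:1]1`, still holding the ester group on C10 and the furan ring on C4, with C1 between the two groups.

As drawn, from left to right, this step is a retro-Diels-Alder loss of carbon dioxide from the bicyclic adduct of a 2-pyrone and an alkyne.

The drawing gives the atoms and the bonds; the energies come from the calculation. For those numbers, the level is B3LYP-D3(BJ)/def2-SVP in the gas phase and the energies are given in electronic energy, unless something else is named; a barrier is counted from the minimum at the reactant end of the path. On the bonds, by bond order is meant the Wiberg bond order in the IAO basis, by charge the IAO charge.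

The bridge has to come off at C6 and at C1. Where on the path does the transition state lie? The transition state lies at 36% of the stretch of the path in which the bonds change. At that spot the atoms to watch are C6 and C11, and C1 and O7: 36% into the stretch of the path in which the bonds change, the electronic energy at B3LYP-D3(BJ)/def2-SVP in the gas phase stands at 15.8 kcal/mol above the minimum at the reactant end of the path; C6-C11 is 1.79 Å long (bond order 0.60), C1-O7 is 1.90 Å long (0.47).

How high is the climb? It comes out as a 15.8 kcal/mol barrier in electronic energy above the minimum at the reactant end of the path at B3LYP-D3(BJ)/def2-SVP in the gas phase. Beside it stands a 20.3 kcal/mol barrier in electronic energy above the minimum at the reactant end of the path at ωB97M-V/def2-TZVP//B3LYP-D3(BJ)/def2-SVP in the gas phase.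

How far have the bond changes come at the transition state? Judged by how far the bond changes have come at the transition state, 41% on average (under 40% early, over 60% late), the transition state is central; the per cent of the stretch says where it lies on the way, which is another measure. Along the path the bonds change in one stage.

The same two bonds, C6-C11 and C1-O7, are the ones to check once more: 96% into the stretch of the path in which the bonds change, the electronic energy at B3LYP-D3(BJ)/def2-SVP in the gas phase stands at 20.7 kcal/mol below the minimum at the reactant end of the path; C6-C11 is 2.37 Å long (bond order 0.08), C1-O7 is 2.32 Å long (0.03). The point at 96% of that stretch is not the path's end: its energy stands 29.3 kcal/mol above the minimum at the product end of the path. The calculation gives a reaction energy in electronic energy between the minima at the two ends of the path at B3LYP-D3(BJ)/def2-SVP in the gas phase that comes to -50.0 kcal/mol.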